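Look at the open chain with me, `CN(C)[C:5](/[CH:1]=[CH:4]\[CH:7]=[CH2:2])=[CH2:3]`, and start where the forecaster started. On seeing three conjugated double bonds running from C3 through C5, C1, C4 and C7 to C2, the forecaster thought of a thermal six-electron ring closure. You can read the bookkeeping straight off the drawing. C2 and C3 are the two methylene ends of the chain, and the product `CN(C)[C:5]1=[CH:1][CH:4]=[CH:7][CH2:2][CH2:3]1` is a six-membered ring with two double bonds. C2-C3 forms. C2-C7 drops to a single bond, and C7-C4 rises to a double bond. C4-C1 drops to a single bond, and C1-C5 rises to a double bond. C5-C3 drops to a single bond. The dimethylamino group stands on C5, next to the end carbon C3.

What did the forecaster make of that amino group? The forecaster reasoned that the nitrogen lone pair would push electron density toward C3 and would stay conjugated with the emerging double bond in the ring. It reasoned that this should take something off the barrier of a plain triene. Against that, the forecaster argued that the chain would have to curl up out of an extended shape before the ends could meet, and that the amino group close to the end should add to this cost. The two effects were expected to cancel in part, and the guessed barrier came from that balance.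

And the geometry at the top? The forecaster pictured a long forming bond, of the kind it thought usual for a closure in which everything shifts at once. The alternation of the ring bonds was expected to stand midway between the two sides, so the forecaster judged that the transition state would be central.

Now to the calculation, beginning with the geometry. The optimised saddle point has a single imaginary frequency of 486i cm-1, and it shows a C2-C3 distance of 2.29 Å at the transition state. On that length, the forecast of 2.15 Å for C2-C3 was 0.14 Å too short, which counts as a hit. For scale, the finished ring has a C2-C3 distance of 1.53 Å at the product end of the path.

How high is the climb? You need the convention before the number: energies are given in electronic energy at ωB97M-V/def2-TZVP//B3LYP-D3(BJ)/def2-SVP in the gas phase, unless something else is named, and a barrier is counted from the reactant at its lowest located minimum. The closure comes out with a 30.0 kcal/mol barrier in electronic energy above the reactant at its lowest located minimum at ωB97M-V/def2-TZVP//B3LYP-D3(BJ)/def2-SVP in the gas phase. The blind forecast of 28.0 kcal/mol for the barrier in electronic energy above the reactant at its lowest located minimum at ωB97M-V/def2-TZVP//B3LYP-D3(BJ)/def2-SVP in the gas phase was 2.0 kcal/mol too low, which counts as a hit. The ring itself is reached with a reaction energy of -21.6 kcal/mol in electronic energy between the separate, relaxed molecules of the two sides at ωB97M-V/def2-TZVP//B3LYP-D3(BJ)/def2-SVP in the gas phase.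

How far have the bonds come at the saddle point? A word on definitions: charges are IAO charges and bond orders are Wiberg bond orders in the IAO basis, at B3LYP-D3(BJ)/def2-SVP. The new link carries a C2-C3 bond order of 0.40 at the transition state, and C2-C3 stands at 39% of its change in bond order. Among the three bonds drawn double in the chain, the calculation finds a C2-C7 bond order of 1.50, a C4-C1 bond order of 1.48 and a C5-C3 bond order of 1.38. The two that are drawn double in the ring show a C7-C4 bond order of 1.39 and a C1-C5 bond order of 1.28. As for the course of the path, along the path the bonds change in one stage. Where does that put the saddle point between the two sides? Here is the answer: the blind forecast that the transition state would be central does not hold: this is an early transition state.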